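In `C[C@H:8]1[O:3][C@H:2]1CO>>C[CH2:8][O+:3]=[C-:2]CO`, the bond C8-H2 has to be made, and the bonds C2-H2 and C8-C2 have to be broken. What changes in this step is this: a carbon-hydrogen bond forms, a carbon-carbon bond breaks, a carbon-hydrogen bond breaks and a carbon-oxygen single bond becomes a double bond; the class of this step holds steps that start from one molecule, taken from two public data sets and computed anew, that share one pattern of such changes with it. The sorting looks at the changing bonds and at which of them share an atom, at nothing beyond in the molecule; the members hold up to 10 non-hydrogen atoms.

The reactant is a single neutral molecule built on a three-membered ring of two carbons and one oxygen: C2 and C8 are joined to each other, and each of them is joined to O3. C8 carries a methyl group and one hydrogen atom. C2 carries a hydroxymethyl group and H2. Both ring carbons are stereocentres as drawn. C8-C2 is the ring bond that breaks, and the ring opens there. H2, bonded to C2 in the reactant, is bonded to C8 in the product. The product is an isomer of the reactant, an open chain in which O3 links C8 and C2. Neither of these two carbons is a stereocentre any longer. C8 now bears the methyl group and two hydrogen atoms, the former H2 among them, and with them forms an ethyl group on O3. O3-C2 rises to a double bond, and O3 bears a formal positive charge. C2 bears a formal negative charge, and its one substituent besides O3 is the hydroxymethyl group.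

The two barriers told here count from the minimum at the reactant end of the path; in this class one molecule passes through the saddle point; all at B3LYP-D3(BJ)/def2-SVP in the gas phase, the geometries and harmonic frequencies too. To the electronic barrier is added the change in zero-point energy, the energy that a molecule's vibrations keep even at absolute zero. For this step the calculation gives 76.0 kcal/mol in electronic energy and 72.2 kcal/mol with zero-point energy: its correction is -3.8 kcal/mol. Four in five of 199 counted steps of the class show a correction from -5.3 kcal/mol to -3.2 kcal/mol, median -4.3 kcal/mol; this step's correction lies inside that range. Taking 4.3 kcal/mol off the electronic barrier of each of these steps gave the one with zero-point energy to within 1.1 kcal/mol in at least four cases in five: the margin to keep. The rule's answer for this step is 71.7 kcal/mol, the calculated barrier 72.2 kcal/mol; they part by 0.5 kcal/mol: inside the margin.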